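Student: Take `CCC[CH2:2][C:6]Cl>>CCC/[CH:2]=[CH:6]/Cl`: what exactly changes here, and at which atoms?

Tutor: H2-C6 has to form, H2-C2 has to break, and C2-C6 rises to a double bond. As drawn, from left to right, this step is a 1,2-shift of hydrogen in a singlet carbene. Let us read the reactant slowly, from the left of its drawing. A propyl chain of three carbons ends at C2. None of these three carbons is labelled, and no bond among them changes. C2 is a methylene carbon: beyond the chain it bears H2, a second hydrogen, and C6. That gives C2 four neighbours. C6 is the other reacting carbon. It is bonded to C2 and to a chlorine atom and to nothing else, which gives it two neighbours and no hydrogen. The molecule is neutral as drawn, with no formal charge on any atom, and it holds no ring.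

Three atoms carry the whole change: H2, C2 and C6. H2 is the one atom that changes its neighbour. The chlorine stays on C6, the propyl chain stays on C2, and the second hydrogen stays on C2 as well.

What is new in the product is the H2-C6 bond and the double bond between C2 and C6. C6 now bears the former H2 and the chlorine, and C2 bears the propyl chain and one hydrogen, which gives each of these two carbons three neighbours. As drawn, the chain and the chlorine stand trans across the double bond.

The geometries come from B3LYP-D3(BJ)/def2-SVP; the barriers, electronic energies in the gas phase, count from the reactant at its lowest located minimum. Between B3LYP/def2-SVP and B3LYP-D3(BJ)/def2-SVP this step's barrier moves by +0.7 kcal/mol: from 9.1 kcal/mol to 9.8 kcal/mol. The 117 steps of its class computed alike show +0.3 kcal/mol in the median for that change, eight of ten between 0.0 kcal/mol and +1.3 kcal/mol: this step lies inside that span. The class's median move, +0.3 kcal/mol, is small: what counts on a next step of this class computed alike is the allowance: the barrier at B3LYP/def2-SVP with the median added came within 1.0 kcal/mol of the barrier at B3LYP-D3(BJ)/def2-SVP in eight of ten or more of these steps. For this step the sum is 9.4 kcal/mol and the barrier at B3LYP-D3(BJ)/def2-SVP 9.8 kcal/mol: 0.4 kcal/mol apart, within the allowance; without the median added the miss is 0.7 kcal/mol; this step is itself among the 117 steps counted.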